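`[CH:2]#[N+:9][NH-:6].C/[CH:1]=[CH:5]/C#N`

C2-C5 and N6-C1 are the two bonds to be made in `[CH:2]#[N+:9][NH-:6].C/[CH:1]=[CH:5]/C#N>>C[C@@H:1]1[NH:6][N:9]=[CH:2][C@H:5]1C#N`. No bond has to be broken outright: C2-N9 drops to a double bond and C5-C1 drops to a single bond.

What does each partner bring to this? `[CH:2]#[N+:9][NH-:6]` is a chain of three atoms. C2 carries one hydrogen and is triply bonded to N9, N9 bears the formal positive charge, and N6 carries one hydrogen and the formal negative charge. N9-N6 is drawn as a single bond on both sides of the arrow. `C/[CH:1]=[CH:5]/C#N` offers the double bond C5-C1, with the methyl group on C1 and the cyano group on C5, and these two groups stand trans across it.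

Which end meets which? C2 meets C5 and N6 meets C1, so the chain and the alkene join at both ends. The carbon end of the chain goes to the carbon with the cyano group, and the nitrogen end goes to the carbon with the methyl group. At the saddle point the reacting atoms form a ring of five atoms.

What stands at the end of the step? In `C[C@@H:1]1[NH:6][N:9]=[CH:2][C@H:5]1C#N` the ring runs from C1 through N6, N9, C2 and C5 back to C1. N9 and C2 share the one double bond of the ring, N6 keeps its hydrogen and C2 keeps its own. The formal charges are gone. The methyl and cyano groups stand outside the ring on C1 and C5, and both of these carbons are now stereocentres.

How high is the pass between these structures?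

No structure was relaxed in a solvent: each number there rests on single points at the gas-phase geometries and is set against the gas phase; energies are electronic, at B3LYP-D3(BJ)/def2-SVP, the barrier counted from the complex of the two partners; 0.5 kcal/mol or less counts as about the same.

For this saddle point the calculation gives a barrier of 11.8 kcal/mol in the gas phase.

The conductor-like model lowers the barrier by 2.2 kcal/mol in acetonitrile and lowers it by 1.1 kcal/mol in toluene.

SMD lowers the barrier by 2.5 kcal/mol in acetonitrile and lowers it by 1.0 kcal/mol in toluene.

The conductor-like model and SMD lie within 0.5 kcal/mol of each other in the barrier, for each solvent.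

The charges are IAO charges.

The labelled atoms are C2, N9 and N6 of the chain and C1 and C5 of the alkene; at them C2-C5 and N6-C1 form, C2-N9 drops to a double bond and C5-C1 drops to a single bond.

At the transition state the labelled atoms bear 0.21 e less charge, signs aside, than at the reactant end of the path.

Of every 100 steps computed alike whose labelled atoms bear over 0.10 e less charge, signs aside, at the transition state, acetonitrile in the conductor-like model lowers the barrier in 31, leaves it about the same in 37 and raises it in 32: this step is one of the 31 with the lower barrier; in SMD acetonitrile lowers this step's barrier.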